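`CC(C)(c1ccco1)[C:6]#[CH:3].C[S:2][OH:1]`

The terminal alkyne carbon C3 carries one hydrogen, and its neighbour C6 is bonded to a quaternary carbon that holds two methyl groups and a furan ring. The partner has a methyl group on S2, and S2 is bonded to O1, which holds H1.

The step as drawn is `CC(C)(c1ccco1)[C:6]#[CH:3].C[S:2][OH:1]>>CC(C)(c1ccco1)/[CH:6]=[CH:3]/[S@@:2](C)=[O:1]`.

The step drawn here, read from left to right, is a syn addition of a sulfenic acid to an alkyne over five centres, giving the vinyl sulfoxide.

The drawing settles which bonds change: C6-H1 forms, C3-S2 forms and O1-H1 breaks. H1 ends on C6, S2 ends on the terminal carbon C3, and O1 stays on S2. C6-C3, a triple bond in the alkyne, is drawn as a double bond in the product, and S2-O1 goes from a single to a double bond.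

The saddle point and the minima on both sides were optimised at B3LYP-D3(BJ)/def2-SVP, and every other level here is a single point on those geometries. How high is the barrier at the geometry's own level, and what energy separates the two sides? What follows is electronic energy at B3LYP-D3(BJ)/def2-SVP in the gas phase wherever nothing else is named, with each barrier counted from the separated molecules. The calculation puts the step at a barrier of 8.0 kcal/mol above the separated molecules, in electronic energy at B3LYP-D3(BJ)/def2-SVP in the gas phase. The two sides stand apart by a reaction energy of -26.9 kcal/mol between the separate, relaxed molecules of the two sides, in electronic energy at B3LYP-D3(BJ)/def2-SVP in the gas phase.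

What remains when the dispersion term is taken away? The saddle point then shows a barrier of 14.4 kcal/mol above the separated molecules, in electronic energy at B3LYP/def2-SVP//B3LYP-D3(BJ)/def2-SVP in the gas phase. Beside it stands a reaction energy of -20.3 kcal/mol between the separate, relaxed molecules of the two sides, in electronic energy at B3LYP/def2-SVP//B3LYP-D3(BJ)/def2-SVP in the gas phase. At B3LYP-D3(BJ)/def2-SVP, in electronic energy, the D3(BJ) dispersion term lowers the barrier, counted from the separated molecules, by 6.4 kcal/mol.

What does another basis set give, with the dispersion term kept? Here the saddle point shows a barrier of 8.6 kcal/mol above the separated molecules, in electronic energy at B3LYP-D3(BJ)/6-31G(d)//B3LYP-D3(BJ)/def2-SVP in the gas phase. The whole step comes to a reaction energy of -32.0 kcal/mol between the separate, relaxed molecules of the two sides, in electronic energy at B3LYP-D3(BJ)/6-31G(d)//B3LYP-D3(BJ)/def2-SVP in the gas phase. From B3LYP-D3(BJ)/def2-SVP to B3LYP-D3(BJ)/6-31G(d)//B3LYP-D3(BJ)/def2-SVP the barrier, counted from the separated molecules, moves by 0.6 kcal/mol, which counts as about the same; both barriers are in electronic energy in the gas phase.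

That same basis set with a different functional is the next level to ask about. The step has a barrier of 13.9 kcal/mol above the separated molecules, in electronic energy at M06-2X/6-31G(d)//B3LYP-D3(BJ)/def2-SVP in the gas phase. Its two sides are separated by a reaction energy of -26.9 kcal/mol between the separate, relaxed molecules of the two sides, in electronic energy at M06-2X/6-31G(d)//B3LYP-D3(BJ)/def2-SVP in the gas phase. From B3LYP-D3(BJ)/def2-SVP to M06-2X/6-31G(d)//B3LYP-D3(BJ)/def2-SVP the barrier, counted from the separated molecules, rises by 5.9 kcal/mol; both barriers are in electronic energy in the gas phase.

What of a different functional on the original basis set, with the dispersion term in place? The answer for the saddle point is a barrier of 5.5 kcal/mol above the separated molecules, in electronic energy at PBE0-D3(BJ)/def2-SVP//B3LYP-D3(BJ)/def2-SVP in the gas phase. Beside it stands a reaction energy of -31.6 kcal/mol between the separate, relaxed molecules of the two sides, in electronic energy at PBE0-D3(BJ)/def2-SVP//B3LYP-D3(BJ)/def2-SVP in the gas phase. From B3LYP-D3(BJ)/def2-SVP to PBE0-D3(BJ)/def2-SVP//B3LYP-D3(BJ)/def2-SVP the barrier, counted from the separated molecules, falls by 2.5 kcal/mol; both barriers are in electronic energy in the gas phase.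

One level remains, and it differs in both functional and basis set. On the same geometries the saddle point shows a barrier of 14.4 kcal/mol above the separated molecules, in electronic energy at ωB97X-D/def2-TZVP//B3LYP-D3(BJ)/def2-SVP in the gas phase. The whole step comes to a reaction energy of -33.9 kcal/mol between the separate, relaxed molecules of the two sides, in electronic energy at ωB97X-D/def2-TZVP//B3LYP-D3(BJ)/def2-SVP in the gas phase. From B3LYP-D3(BJ)/def2-SVP to ωB97X-D/def2-TZVP//B3LYP-D3(BJ)/def2-SVP the barrier, counted from the separated molecules, rises by 6.4 kcal/mol; both barriers are in electronic energy in the gas phase.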